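The bonds to track in `C1CC1[N+:3]([BH3-:8])=[CH2:1]>>C1CC1[N:3]([BH2:8])[CH3:1]` are H8-C1, which forms, and B8-H8, which breaks. H8 starts as one of three hydrogens on boron and ends on C1, which turns from a methylene end into a methyl group. C1-N3 drops to a single bond. As drawn, N3 carries a formal plus charge and B8 a formal minus charge, and both are neutral on the right. The three-membered carbon ring looks the same on both sides of the arrow.

As drawn, from left to right, this step is a hydride shift from boron to carbon in the Lewis adduct of a borane and an imine. The step starts from the Lewis adduct of the borane and the imine, and the B-N bond stays; the saddle point and the path are computed here for that adduct alone, in the gas phase.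

Several numbers can carry the name barrier for this one saddle point, and I want them sorted for later. Which number do I quote for the climb from the adduct? How far does it move with the kind of energy, with the method, with a solvent model?

Convention for these notes: the level is ωB97M-V/def2-TZVP//B3LYP-D3(BJ)/def2-SVP in the gas phase, the energies are given in electronic energy and a barrier is counted from the reactant at its lowest located minimum, unless something else is named. The starting point is a barrier of 29.3 kcal/mol above the reactant at its lowest located minimum, in electronic energy at ωB97M-V/def2-TZVP//B3LYP-D3(BJ)/def2-SVP in the gas phase.

Now the kinds of energy, one at a time. Zero-point energy brings a barrier of 27.7 kcal/mol above the reactant at its lowest located minimum, in electronic energy with zero-point energy at ωB97M-V/def2-TZVP//B3LYP-D3(BJ)/def2-SVP in the gas phase. Enthalpy comes next, with a barrier of 27.6 kcal/mol above the reactant at its lowest located minimum, in enthalpy at ωB97M-V/def2-TZVP//B3LYP-D3(BJ)/def2-SVP in the gas phase.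

The free energy of activation is the Gibbs energy of the saddle point minus that of the reactant, the quantity that enters the rate constant in transition state theory.

The calculation has a barrier of 27.8 kcal/mol above the reactant at its lowest located minimum, in free energy (harmonic, 1 atm) at ωB97M-V/def2-TZVP//B3LYP-D3(BJ)/def2-SVP in the gas phase. A separate treatment of the low modes gives a barrier of 27.8 kcal/mol above the reactant at its lowest located minimum, in free energy (low modes after Grimme, 1 atm) at ωB97M-V/def2-TZVP//B3LYP-D3(BJ)/def2-SVP in the gas phase. Changing the standard state gives a barrier of 27.8 kcal/mol above the reactant at its lowest located minimum, in free energy (harmonic, 1 M) at ωB97M-V/def2-TZVP//B3LYP-D3(BJ)/def2-SVP in the gas phase, and with both changes in place the value is a barrier of 27.8 kcal/mol above the reactant at its lowest located minimum, in free energy (low modes after Grimme, 1 M) at ωB97M-V/def2-TZVP//B3LYP-D3(BJ)/def2-SVP in the gas phase.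

Next the method, with the structures held fixed. On the geometries optimised at B3LYP-D3(BJ)/def2-SVP, the saddle point's and those of the minima on both sides, the barrier in electronic energy above the reactant at its lowest located minimum in the gas phase comes to 31.1 kcal/mol at B3LYP-D3(BJ)/def2-SVP, 29.3 kcal/mol at PBE0-D3(BJ)/def2-SVP, 29.6 kcal/mol at ωB97X-D/6-311+G(d,p) and 29.3 kcal/mol at ωB97M-V/def2-TZVP. Each shift against the geometry's own level is worth writing down. In electronic energy in the gas phase, the change from B3LYP-D3(BJ)/def2-SVP to PBE0-D3(BJ)/def2-SVP//B3LYP-D3(BJ)/def2-SVP lowers the barrier, counted from the reactant at its lowest located minimum, by 1.8 kcal/mol. In electronic energy in the gas phase, the change from B3LYP-D3(BJ)/def2-SVP to ωB97X-D/6-311+G(d,p)//B3LYP-D3(BJ)/def2-SVP lowers the barrier, counted from the reactant at its lowest located minimum, by 1.5 kcal/mol.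

Solvent models go last, the polar medium and then the nonpolar one. At B3LYP-D3(BJ)/def2-SVP, in electronic energy, a conductor-like polarizable continuum model of acetonitrile in place of the gas phase raises the barrier, counted from the reactant at its lowest located minimum, by 1.9 kcal/mol. At B3LYP-D3(BJ)/def2-SVP, in electronic energy, the SMD (solvation model based on density) continuum model of acetonitrile in place of the gas phase raises the barrier, counted from the reactant at its lowest located minimum, by 2.3 kcal/mol. At B3LYP-D3(BJ)/def2-SVP, in electronic energy, a conductor-like polarizable continuum model of toluene in place of the gas phase moves the barrier, counted from the reactant at its lowest located minimum, by 1.0 kcal/mol: the two values count as about the same. At B3LYP-D3(BJ)/def2-SVP, in electronic energy, the SMD (solvation model based on density) continuum model of toluene in place of the gas phase raises the barrier, counted from the reactant at its lowest located minimum, by 1.3 kcal/mol.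

Finally, where the step leads. The step has a reaction energy of -29.3 kcal/mol between the minima at the two ends of the path, in electronic energy at B3LYP-D3(BJ)/def2-SVP in the gas phase. The path has a reaction energy of -29.3 kcal/mol between the minima at the two ends of the path, in electronic energy at ωB97M-V/def2-TZVP//B3LYP-D3(BJ)/def2-SVP in the gas phase.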